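`[H]/N=C/[C:7](N)([C:9]#C)[C-:5]=[NH2+:6]`

The bonds to be made and broken, C5-C9 and C7-C9, can be read from the drawn reaction: `[H]/N=C/[C:7](N)([C:9]#C)[C-:5]=[NH2+:6]>>[H]/N=C/[C:7](N)=[C:5](/[C:9]#C)[NH2:6]`. What changes in this step is this: a carbon-carbon bond forms, a carbon-carbon bond breaks, a carbon-carbon single bond becomes a double bond and a carbon-nitrogen double bond becomes a single bond; the class of this step holds steps that start from one molecule, taken from a public data set and computed anew, that share one pattern of such changes with it. For the class it counts which bonds change and which of them share an atom, nothing else in the molecule; no member has more than 10 non-hydrogen atoms.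

The reactant is an open-chain molecule built around C7, a carbon with four non-hydrogen neighbours: an amino group, an imine carbon, C5, and C9 of the ethynyl group. C5 carries the formal negative charge and no hydrogen, and its other partner is N6, joined to it by a double bond. N6 bears two hydrogens and the formal positive charge. C9 is the inner carbon of the ethynyl group, held by a triple bond to the outer carbon. In this step the ethynyl group changes carbons: C7-C9 breaks and C5-C9 forms. C5-N6 drops to a single bond, and C5-C7 rises to a double bond. Of the four labelled atoms, three form a ring at the saddle point, and the other lies outside it. The product is neutral, and what is new in it is the C5-C7 double bond: C5 now bears the ethynyl group and the amino group of N6, while C7 bears its amino group and the imine carbon.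

The geometries come from B3LYP-D3(BJ)/def2-SVP; the barriers, electronic energies in the gas phase, count from the minimum at the reactant end of the path. From M06-2X/def2-TZVP to ωB97M-V/def2-TZVP this step's barrier goes from 27.8 kcal/mol to 30.5 kcal/mol: by +2.7 kcal/mol. Over 137 steps of the class, computed alike, that change has a median of +2.1 kcal/mol; its middle eight tenths run from +1.2 kcal/mol to +2.8 kcal/mol: this step lies inside that span. For a next step computed alike expect the barrier at ωB97M-V/def2-TZVP within 0.9 kcal/mol of its barrier at M06-2X/def2-TZVP plus the class's median: of the steps counted, eight of ten or more bear that out. Taken as it is, this step's barrier at M06-2X/def2-TZVP misses the one at ωB97M-V/def2-TZVP by 2.7 kcal/mol; the sum with the median, 29.9 kcal/mol, is 0.6 kcal/mol off, within the allowance. This step is itself among the 137 steps counted.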